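Which groups sit on the reacting atoms of `C/[CH:3]=[CH:7]\[CH2:9][O:4]/[CH:5]=[CH:1]/C1CCCC1>>C[C@@H:3]([CH:7]=[CH2:9])[C@H:1](C1CCCC1)[CH:5]=[O:4]`? C3 bears a methyl group and one hydrogen, and it is double-bonded to C7. The methyl group and C9 stand cis across that double bond. C9 is a methylene carbon, bonded to C7 on one side and to the ether oxygen O4 on the other.

What lies beyond the oxygen? O4 is bonded to C5, which bears one hydrogen and is double-bonded to C1. C1 carries a cyclopentyl group, a ring of five carbons, and this group stands trans to O4 across the double bond. The reactant therefore holds an open chain of six atoms, running C1, C5, O4, C9, C7, C3, with a carbon-carbon double bond at each end and the oxygen in the middle part of the chain.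

What has to happen to reach `[CH2:9]=[CH:7][C@H:3](C)[C@@H:1]([CH:5]=[O:4])C1CCCC1`? In the product C1 and C3 are joined, so C1-C3 forms. O4 is now bonded to C5 alone, so O4-C9 breaks. C5 has become an aldehyde carbon, and C7 and C9 make up a vinyl group on C3. All of these changes belong to the same step.

What does the new bond leave behind at its two ends? C1 now holds a hydrogen, the cyclopentyl group, the aldehyde carbon C5 and C3. C3 holds a hydrogen, the methyl group, the vinyl group and C1. Each of the two carbons bears four different groups, so the product has two stereocentres, both drawn with a defined configuration.

What shape do the reacting atoms take on the way? In the optimised transition state they form a ring of six atoms, and that ring is a chair.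

What does it cost to reach this saddle point? Energies are electronic, at B3LYP-D3(BJ)/def2-SVP; the barrier is counted from the minimum at the reactant end of the path; each number in a solvent rests on single points at the gas-phase geometries and is set against the gas phase; 0.5 kcal/mol or less counts as about the same. The calculation gives this step a barrier of 25.0 kcal/mol in the gas phase. With the conductor-like model, acetonitrile lowers the barrier by 1.2 kcal/mol; toluene lowers it by 0.6 kcal/mol. With SMD, acetonitrile lowers the barrier by 0.2 kcal/mol; toluene raises it by 0.3 kcal/mol: both count as about the same as in the gas phase. The two continuum models part most for acetonitrile: SMD gives a barrier 1.0 kcal/mol higher than the conductor-like model.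

Where in the structure does the charge sit? By charge is meant the IAO charge. The labelled atoms are the chain atoms C1, C5, O4, C9, C7 and C3 as drawn, and at them C1-C3 forms, O4-C9 breaks, C5-O4 rises to a double bond, C9-C7 rises to a double bond, C1-C5 drops to a single bond and C7-C3 drops to a single bond. The labelled atoms bear 0.19 e more charge, whatever its sign, at the transition state than at the reactant end of the path. Of every 100 steps computed alike whose labelled atoms bear over 0.10 e more charge, signs aside, at the transition state, acetonitrile in the conductor-like model lowers the barrier in 71, leaves it about the same in 20 and raises it in 9: this step is one of the 71 with the lower barrier; in SMD acetonitrile leaves this step's barrier about the same.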